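`Cc1ccc([Se:2]C)cc1.C[C:3](=[O:1])[O:6][OH:9]`

Selenium atom Se2 in `Cc1ccc([Se:2]C)cc1` carries a methyl group and an aromatic ring, and the ring bears a second methyl group para to selenium. In the peracid `C[C:3](=[O:1])[O:6][OH:9]`, C3 carries a methyl group, a double bond to O1 and a single bond to O6, O6 is joined to O9, and O9 carries H9. The product side holds the selenoxide `Cc1ccc([Se@@:2](C)=[O:9])cc1` and acetic acid `C[C:3]([OH:1])=[O:6]`.

As drawn, from left to right, this step is an oxidation of a selenide to the selenoxide by a peracid.

Which bonds are new on the product side? Se2-O9 forms, and O9 is drawn with a double bond to selenium. H9-O1 forms and gives the acid its hydroxyl group.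

Which bonds are gone? O9-O6 breaks, and O9 passes from O6 to Se2. O9-H9 breaks, and H9 passes from O9 to O1.

What happens at C3? C3-O1 drops to a single bond. O6-C3 rises to a double bond.

What does the drawing give at selenium on the product side? Se2 bears three different groups and is drawn with a defined configuration.

Electronic energies in the gas phase are used throughout; by reaction energy is meant the difference between the separate, relaxed molecules of the two sides; both levels are run on one set of geometries, from B3LYP-D3(BJ)/def2-SVP.

For this step the calculation gives a reaction energy of -24.9 kcal/mol at B3LYP-D3(BJ)/def2-SVP and of -32.0 kcal/mol at B3LYP-D3(BJ)/def2-TZVP; that is a shift of -7.1 kcal/mol.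

Among the 36 steps counted for this class, shifts run from -7.6 kcal/mol to -5.9 kcal/mol in eight cases of ten, with a median of -7.0 kcal/mol; among those counted, this step lies inside that span.

Given a further step of the class, the reaction energy at B3LYP-D3(BJ)/def2-TZVP is estimated as the one at B3LYP-D3(BJ)/def2-SVP less 7.0 kcal/mol, give or take 1.1 kcal/mol, as far as that span reaches from the median; that margin is on the change of level alone.

Worked on this step, -24.9 kcal/mol less 7.0 kcal/mol makes -31.9 kcal/mol, where B3LYP-D3(BJ)/def2-TZVP gives -32.0 kcal/mol; the difference, 0.1 kcal/mol, is inside the margin.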